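`CC(C)/[CH:3]=[N+:9](/C)[CH2-:5].CS[C:6]#[CH:8]>>CS[C:6]1=[CH:8][CH2:5][N:9](C)[C@H:3]1C(C)C`

`CC(C)/[CH:3]=[N+:9](/C)[CH2-:5].Cl[C:6]#[CH:8]>>CC(C)[C@@H:3]1[N:9](C)[CH2:5][CH:8]=[C:6]1Cl`

The pair shown is made of two reactions of a single class: each time, from left to right as drawn, a 1,3-dipolar cycloaddition of an azomethine ylide to an alkyne.

The single change between the two structures is the group on C6: the methylthio member has a sulfur atom bearing a methyl group there, the chloro member a chlorine atom. On the left-hand side of each reaction stand two molecules. One is the same in both members, a chain of C3, N9 and C5 in which C3 carries an isopropyl group and is doubly bonded to N9, N9 carries a methyl group and a formal positive charge, and C5 is a methylene end with a formal negative charge. The other is a terminal alkyne, with C6 triply bonded to C8 and a hydrogen on C8. On the right-hand side stands one uncharged molecule with a ring of five atoms: C3, N9, C5, C8 and C6. In both members the new bonds are C3-C6 and C5-C8. C3-N9 drops to a single bond, and C6-C8 drops to a double bond. The group sits on C6 on each side, directly on an atom whose bonds change: an alkyne carbon on the left, and on the right a ring carbon that also holds the new bond to C3.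

One definition serves both members: right-hand side less left-hand side, taken between the separate, relaxed molecules of the two sides; which member has the lower, that is the more negative, reaction energy is said only for differences above 1.0 kcal/mol; what is compared throughout is the electronic reaction energy in the gas phase; the four numbers rest on the structures optimised at B3LYP-D3(BJ)/def2-SVP.

At B3LYP/def2-SVP the methylthio member shows a reaction energy of -79.3 kcal/mol, the chloro member one of -86.1 kcal/mol, so that the chloro member lies 6.8 kcal/mol lower.

The methylthio member has a reaction energy of -88.9 kcal/mol at B3LYP-D3(BJ)/def2-SVP, the chloro member one of -94.1 kcal/mol; the two differ by 5.2 kcal/mol, with the chloro member the lower.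

On paper, the chloro member's reaction forwards and the methylthio member's backwards add up to an exchange, whose energy is the chloro member's reaction energy less the methylthio member's.

From B3LYP/def2-SVP to B3LYP-D3(BJ)/def2-SVP, -9.6 kcal/mol is the shift of the methylthio member's reaction energy and -8.0 kcal/mol that of the chloro member's; the difference was -6.8 kcal/mol and becomes -5.2 kcal/mol: a change of 1.6 kcal/mol.

The count for this class covers 876 pairs built from 582 reactions: a pair's difference changes by a median of 0.6 kcal/mol, against 7.5 kcal/mol for a reaction energy alone, both as sizes; in eight pairs out of ten the change is 1.2 kcal/mol or less; for the 784 pairs that can be ranked at B3LYP/def2-SVP, the ranking at B3LYP-D3(BJ)/def2-SVP is the same in 755, reversed in none and too close to call in 29; this pair was itself counted for the class.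

If a further pair from the class is to be judged, carry the difference at B3LYP/def2-SVP over unchanged; eight times out of ten the difference at B3LYP-D3(BJ)/def2-SVP lies within 1.2 kcal/mol of that; in 755 of the 784 ranked pairs the lower member stays the same; single reaction energies are shifted at least twice as much, 7.5 kcal/mol against 0.6 kcal/mol in the median; the accuracy of either level is not what these counts test.

The rule, applied to this pair, misses by 1.6 kcal/mol, outside the 1.2 kcal/mol allowed; the chloro member stays the lower member, at B3LYP/def2-SVP and at B3LYP-D3(BJ)/def2-SVP.

How often such an estimate holds was counted on some computed cases of the class; for further cases it may hold less often.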